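`C[S@@:9](=O)[O:4][CH2:1][C:6](c1ccccc1)=[CH2:7]>>C[S:9](=O)([CH2:7][C:6](c1ccccc1)=[CH2:1])=[O:4]`

`C[Si](C)(C)[C:6](=[CH2:7])[CH2:1][O:4][S@@:9](C)=O>>C[Si](C)(C)[C:6]([CH2:7][S:9](C)(=O)=[O:4])=[CH2:1]`

Read from left to right, both reactions drawn here are of one class: each is a [2,3] rearrangement of an allyl sulfinate to an allyl sulfone.

The single change between the two structures is the group on C6: a phenyl ring in the phenyl member, and a trimethylsilyl group, bound through silicon, in the trimethylsilyl member. The rest of the two structures is identical. Each reactant is an allyl sulfinate: S9 carries a methyl group, a doubly bonded oxygen and O4; O4 is joined to the methylene carbon C1; and C1 is joined to C6, which bears the terminal methylene carbon C7 through a double bond. In both reactions C7-S9 forms and C1-O4 breaks. C7-C6 drops to a single bond, and C6-C1 rises to a double bond. O4-S9 rises to a double bond as well. The reacting atoms C1, O4, S9, C7 and C6 form a ring of five atoms at the transition state. The changed group stands on the middle carbon of the allyl unit: C6 neither forms nor breaks a bond, and it stands next to C1 and to C7, the carbons at which bonds break and form. Each product is an allyl sulfone: S9 bears the methyl group, two doubly bonded oxygens and C7, and C7 is joined to C6, which keeps the changed group and carries C1 as its terminal methylene.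

For either member a barrier is the height above the reactant at its lowest located minimum; the kind of energy and the medium stay the same throughout: electronic energy, in the gas phase; gaps of 1.0 kcal/mol or less are left uncalled; no structure is optimised anew for either level: the geometries are those of B3LYP-D3(BJ)/def2-SVP.

The phenyl member comes to a barrier of 38.1 kcal/mol at M06-2X/def2-TZVP, the trimethylsilyl member to one of 35.9 kcal/mol; between the two lies a gap of 2.2 kcal/mol, the trimethylsilyl member being the lower.

At ωB97M-V/def2-TZVP, the phenyl member has a barrier of 36.5 kcal/mol and the trimethylsilyl member one of 34.6 kcal/mol; between the two lies a gap of 1.9 kcal/mol, the trimethylsilyl member being the lower.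

Going from M06-2X/def2-TZVP to ωB97M-V/def2-TZVP, the barrier of the phenyl member moves by -1.6 kcal/mol, that of the trimethylsilyl member by -1.3 kcal/mol; the trimethylsilyl member's barrier less the phenyl member's makes a gap of -2.2 kcal/mol before the change and of -1.9 kcal/mol after, a move of 0.3 kcal/mol.

Over 69 counted pairs, made of 54 reactions of this class, a gap moves by 0.2 kcal/mol in the median where a barrier moves by 1.3 kcal/mol (sizes alone), and by 0.5 kcal/mol or less in eight pairs of ten; where the gap is called at M06-2X/def2-TZVP, in 46 pairs, the order holds at ωB97M-V/def2-TZVP in 40, turns in none and is too close to call in 6; this pair is one of those counted.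

As for a further pair of this class, carry the gap over from M06-2X/def2-TZVP to ωB97M-V/def2-TZVP unchanged and allow 0.5 kcal/mol, which covers eight cases of ten; the barriers themselves move at least twice as far: 1.3 kcal/mol in the median against 0.2 kcal/mol; how true either level is lies outside these numbers.

For this pair the gap's move is 0.3 kcal/mol: within the 0.5 kcal/mol that covers eight cases of ten; and the order stands: the lower barrier is the trimethylsilyl member's at M06-2X/def2-TZVP and at ωB97M-V/def2-TZVP.

How often such an estimate holds was counted on some computed cases of the class; for further cases it may hold less often.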